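`C[C:6]#[N+:3][CH-:7][C:10](Oc1ccccc1)=[C:4](C)[CH3:5]`

Let us start at the board with the left-hand structure. C6 carries a methyl group and is triple-bonded to N3, which bears the formal plus charge. N3 is joined to C7, which carries one hydrogen and the formal minus charge. C7 is bonded to C10, which holds the phenoxy group and is double-bonded to C4, and C4 bears two methyl groups, one of them C5.

We write the step out in full: `C[C:6]#[N+:3][CH-:7][C:10](Oc1ccccc1)=[C:4](C)[CH3:5]>>C/[CH:6]=[N:3]/[CH:7]=[C:10](/Oc1ccccc1)[C:4](C)=[CH2:5]`.

As drawn, from left to right, this step is a [1,6] shift of hydrogen from a methyl group, cis to the dipole on the far carbon of the vinyl group, to the nitrile carbon of a C-vinyl nitrile ylide, giving a 2-azatriene.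

H5 moves from C5 to C6: the H5-C5 bond breaks and the H5-C6 bond forms. In the drawing, C5-C4 rises to a double bond, C10-C7 rises to a double bond and C4-C10 drops to a single bond. C6 ends up with its methyl group, a hydrogen and a double bond to N3.

How high is the climb for H5? And what do we mean by that climb: what happens to the number when we change the kind of energy, and what happens when we change the level on the same geometries?

Before any number, a convention: here the level is ωB97M-V/def2-TZVP//B3LYP-D3(BJ)/def2-SVP in the gas phase, energies are told in electronic energy and a barrier is measured from the reactant at its lowest located minimum, save where something else is named. The calculation gives a 15.9 kcal/mol barrier at ωB97M-V/def2-TZVP//B3LYP-D3(BJ)/def2-SVP in the gas phase, in electronic energy, above the reactant at its lowest located minimum.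

Now we walk through the kinds of energy, one at a time. With zero-point energy included, we arrive at a 13.9 kcal/mol barrier at ωB97M-V/def2-TZVP//B3LYP-D3(BJ)/def2-SVP in the gas phase, in electronic energy with zero-point energy, above the reactant at its lowest located minimum. Enthalpy gives a 12.9 kcal/mol barrier at ωB97M-V/def2-TZVP//B3LYP-D3(BJ)/def2-SVP in the gas phase, in enthalpy, above the reactant at its lowest located minimum. The free energy comes out as a 15.9 kcal/mol barrier at ωB97M-V/def2-TZVP//B3LYP-D3(BJ)/def2-SVP in the gas phase, in free energy (harmonic, 1 atm), above the reactant at its lowest located minimum. Treating the low modes after Grimme brings us to a 15.2 kcal/mol barrier at ωB97M-V/def2-TZVP//B3LYP-D3(BJ)/def2-SVP in the gas phase, in free energy (low modes after Grimme, 1 atm), above the reactant at its lowest located minimum.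

One term remains on the board. The standard state is the reference to which a free energy refers, for dissolved species a set molarity and for gases a set pressure. Taking the molar reference, we write down a 15.9 kcal/mol barrier at ωB97M-V/def2-TZVP//B3LYP-D3(BJ)/def2-SVP in the gas phase, in free energy (harmonic, 1 M), above the reactant at its lowest located minimum. With the Grimme treatment, the same reference gives a 15.2 kcal/mol barrier at ωB97M-V/def2-TZVP//B3LYP-D3(BJ)/def2-SVP in the gas phase, in free energy (low modes after Grimme, 1 M), above the reactant at its lowest located minimum.

We can also watch two of these shifts on the functional that made the geometries. At B3LYP-D3(BJ)/def2-SVP in the gas phase, electronic energy with zero-point energy in place of electronic energy lowers the barrier, counted from the reactant at its lowest located minimum, by 2.0 kcal/mol. At B3LYP-D3(BJ)/def2-SVP in the gas phase, enthalpy in place of electronic energy lowers the barrier, counted from the reactant at its lowest located minimum, by 3.0 kcal/mol.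

Next we hold the geometries still and change the functional. Level after level on the same structures (the saddle point and the minima on both sides, from B3LYP-D3(BJ)/def2-SVP), the barrier in electronic energy above the reactant at its lowest located minimum in the gas phase reads 13.4 kcal/mol at B3LYP-D3(BJ)/def2-SVP, 16.7 kcal/mol at M06-2X/def2-TZVP, 12.7 kcal/mol at PBE0-D3(BJ)/def2-TZVP, 13.8 kcal/mol at ωB97X-D/def2-SVP and 15.9 kcal/mol at ωB97M-V/def2-TZVP.

Each of these can be set against the level of the geometries, one at a time. From B3LYP-D3(BJ)/def2-SVP to M06-2X/def2-TZVP//B3LYP-D3(BJ)/def2-SVP the barrier, counted from the reactant at its lowest located minimum, rises by 3.3 kcal/mol; both barriers are in electronic energy in the gas phase. From B3LYP-D3(BJ)/def2-SVP to PBE0-D3(BJ)/def2-TZVP//B3LYP-D3(BJ)/def2-SVP the barrier, counted from the reactant at its lowest located minimum, moves by 0.7 kcal/mol: the two values count as about the same; both barriers are in electronic energy in the gas phase. From B3LYP-D3(BJ)/def2-SVP to ωB97X-D/def2-SVP//B3LYP-D3(BJ)/def2-SVP the barrier, counted from the reactant at its lowest located minimum, moves by 0.4 kcal/mol: the two values count as about the same; both barriers are in electronic energy in the gas phase.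

Where does the step lead? The path ends with a -18.1 kcal/mol reaction energy at B3LYP-D3(BJ)/def2-SVP in the gas phase, in electronic energy, between the minima at the two ends of the path. The step has a -23.6 kcal/mol reaction energy at ωB97M-V/def2-TZVP//B3LYP-D3(BJ)/def2-SVP in the gas phase, in electronic energy, between the minima at the two ends of the path.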